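A forecaster working blind could see the structures of both reactants and the product, the bonds that change, the level of theory and the medium, and could see no number of the calculation. The labelled reaction is `[CH2:2]=[O+:5][O-:6].FC(F)(F)c1cccc([CH:1]=[CH2:3])c1>>FC(F)(F)c1cccc([C@H:1]2[CH2:2][O:5][O:6][CH2:3]2)c1`. As drawn, from left to right, this step is a 1,3-dipolar cycloaddition of a carbonyl oxide to an alkene. Partner A is `[CH2:2]=[O+:5][O-:6]`, which bears C2, O5 and O6, and partner B is `[CH2:3]=[CH:1]c1cccc(C(F)(F)F)c1`, which bears C1 and C3. Two bonds form, C2-C1 and O6-C3. The product contains a five-membered ring. The aryl ring with its trifluoromethyl group is attached to C1, and C3 is the terminal methylene of the alkene.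

The forecaster reasoned that a carbonyl oxide would be a highly reactive dipole with a small electronic barrier. It argued that the free-energy cost would come mainly from bringing two molecules together and freezing their rotations and translations. From these costs the forecaster inferred a value for the barrier. The forecaster judged that O6 should reach the terminal carbon C3 first. It pictured positive or odd-electron character building on the benzylic carbon C1, where the aromatic ring could delocalize it. The forecaster expected O6-C3 to be the short bond at the transition state, and it expected C2-C1 to stay much longer. The forecaster concluded that so reactive a dipole and a strongly exothermic reaction should give an early transition state, with the partners still well separated.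

Now to the calculation. Barriers are counted from the separated molecules; unless something else is named they are given in free energy (harmonic, 1 atm), in the gas phase, at B3LYP-D3(BJ)/def2-TZVP//B3LYP-D3(BJ)/def2-SVP. For the whole step the calculation gives a -40.2 kcal/mol reaction energy in free energy (harmonic, 1 atm) between the separate, relaxed molecules of the two sides at B3LYP-D3(BJ)/def2-TZVP//B3LYP-D3(BJ)/def2-SVP in the gas phase. The next question is the height of the climb. In the calculation, the barrier in free energy (harmonic, 1 atm) above the separated molecules in the gas phase, always with the saddle point and the minima on both sides as optimised at B3LYP-D3(BJ)/def2-SVP, comes to 6.5 kcal/mol at B3LYP-D3(BJ)/def2-SVP, 6.3 kcal/mol at B3LYP-D3(BJ)/6-31G(d), 9.4 kcal/mol at ωB97M-V/def2-TZVP, 9.9 kcal/mol at ωB97X-D/6-311+G(d,p) and 9.5 kcal/mol at B3LYP-D3(BJ)/def2-TZVP. The blind forecast of 13.0 kcal/mol for the barrier in free energy (harmonic, 1 atm) above the separated molecules at B3LYP-D3(BJ)/def2-TZVP//B3LYP-D3(BJ)/def2-SVP in the gas phase lies 3.5 kcal/mol over the calculated value.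

The saddle point on this path has a single imaginary frequency of 200i cm-1. What each partner pays to reach that geometry comes next. The electronic distortion energy of partner B at B3LYP-D3(BJ)/def2-SVP in the gas phase, 1.9 kcal/mol, is smaller than that of partner A, 3.2 kcal/mol. The same structure has an electronic interaction energy of -12.0 kcal/mol between the two distorted partners at the transition state at B3LYP-D3(BJ)/def2-SVP in the gas phase. The frontier orbitals of the separate partners offer a further view of the encounter. The gap from the HOMO of partner A to the LUMO of partner B at B3LYP-D3(BJ)/def2-SVP, 5.1 eV, is larger than the gap from the HOMO of partner B to the LUMO of partner A at B3LYP-D3(BJ)/def2-SVP, 4.1 eV. By bond order is meant the Wiberg bond order in the IAO basis, by charge the IAO charge, at B3LYP-D3(BJ)/def2-SVP. Charge moves between the partners on the way to the saddle point: partner B has given up 0.03 e of charge at the transition state, and partner A has taken up 0.03 e of charge at the transition state.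

The geometry of the saddle point remains. The optimised structure has C2-C1 at 2.52 Å at the transition state. The forecast of 2.60 Å for C2-C1 is 0.08 Å longer than the calculated value and counts as a hit. For the other forming bond the calculation finds O6-C3 at 2.29 Å. The forecast of 2.02 Å for O6-C3 is 0.27 Å shorter than the calculated value. The finished ring has C2-C1 at 1.56 Å at the product end of the path and O6-C3 at 1.42 Å.

How far the bonding has moved at the saddle point is a matter of bond orders. For the bonds that the reactants bring, the computed structure has a C2-O5 bond order of 1.44 at the transition state and a C1-C3 bond order of 1.66. Among the forming bonds, the bond order of C2-C1 at the transition state, 0.19, and that of O6-C3, 0.22, are about the same. On average the two forming bonds stand at 21% of their change in bond order at the transition state, and the structure has a synchronicity of 0.94 at the transition state. The blind forecast that the transition state would be early holds: the transition state is early. This step's reaction energy is better taken from ωB97M-V/def2-TZVP, which on the same geometries gives -51.1 kcal/mol in free energy.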